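`COC(OC)[C@H:5]([CH:4]=[CH2:8])[O:9][C:1](C)=[NH:6]`

Start with what you can read straight off the drawing. C5 carries a dimethoxymethyl group and a vinyl unit made of C4 and C8, and it is bonded to O9. O9 sits on C1, which also bears a methyl group and a double bond to N6. Here is the whole reaction as drawn: `COC(OC)[C@H:5]([CH:4]=[CH2:8])[O:9][C:1](C)=[NH:6]>>COC(OC)/[CH:5]=[CH:4]/[CH2:8][NH:6][C:1](C)=[O:9]`. As drawn, from left to right, this step is a [3,3]-sigmatropic rearrangement of an allylic imidate to an amide (the Overman type).

Which bonds must change? N6-C8 forms and O9-C5 breaks. C1-O9 rises to a double bond and N6-C1 drops to a single bond. C5-C4 rises to a double bond and C4-C8 drops to a single bond.

What would you expect from these structures alone? The forecaster reasoned that this shift should pass through one transition state and run in one stage. It reasoned that trading a carbon-nitrogen double bond for a stronger carbon-oxygen double bond should make the step strongly exothermic, and that the transition state would therefore sit early. The forecaster expected O9-C5 to change before N6-C8 on the mistaken premise that the dimethoxymethyl group should stabilise a positive charge building up on C5; in fact this group is inductively electron-withdrawing. The forecaster judged that this step should need heating without a catalyst, and that the dimethoxymethyl group should lower its barrier slightly.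

Now walk the path from the reactant end toward the product end. What follows is electronic energy at B3LYP-D3(BJ)/def2-SVP in the gas phase, with each barrier counted from the minimum at the reactant end of the path, wherever nothing else is named. Charges are IAO charges and bond orders are Wiberg bond orders in the IAO basis. Keep your eye on N6-C8 and O9-C5. 25% of the way along the stretch of the path in which the bonds change, the electronic energy at B3LYP-D3(BJ)/def2-SVP in the gas phase lies 33.2 kcal/mol above the minimum at the reactant end of the path; N6-C8 measures 2.29 Å (bond order 0.16), O9-C5 measures 1.75 Å (0.63).

Where does the transition state lie? The transition state comes at 40% of the stretch of the path in which the bonds change. The blind forecast that the transition state would be early does not hold: at the transition state the two forming and breaking bonds stand, on average, at 43% of their change in bond order; under 40% counts as early and over 60% as late, so it is central; the per cent of the stretch measures something else, the place on the way. At the transition state the reacting atoms C5, C4, C8, N6, C1 and O9 form a ring of six atoms, a chair.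

How high is that saddle point? The calculation gives a barrier of 41.2 kcal/mol above the minimum at the reactant end of the path, in electronic energy at ωB97M-V/def2-TZVP//B3LYP-D3(BJ)/def2-SVP in the gas phase. Beside it stands a barrier of 36.2 kcal/mol above the minimum at the reactant end of the path, in electronic energy at B3LYP-D3(BJ)/def2-SVP in the gas phase. The blind forecast of 27.0 kcal/mol for the barrier in electronic energy above the minimum at the reactant end of the path at B3LYP-D3(BJ)/def2-SVP in the gas phase was 9.2 kcal/mol too low.

In what sequence do the two drawn bonds change? O9-C5 reaches half of its change at 38% of the stretch of the path in which the bonds change. N6-C8 reaches half of its change at 53% of that stretch. The blind forecast that O9-C5 would change before N6-C8 along the path has the numbers leaning in its favour: they put O9-C5 ahead, though not by enough on every measure for a firm call.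

How many stages does the path have? The forecast that the path would run in one stage holds: the path runs in one stage.

Now look again at N6-C8 and O9-C5 on the other side of the saddle point. 51% of the way along the stretch of the path in which the bonds change, the electronic energy at B3LYP-D3(BJ)/def2-SVP in the gas phase lies 34.9 kcal/mol above the minimum at the reactant end of the path; N6-C8 measures 2.05 Å (bond order 0.48), O9-C5 measures 2.01 Å (0.29). The path goes on beyond the point at 51% of that stretch: the energy there is still 53.6 kcal/mol above the minimum at the product end of the path. The step has a -18.7 kcal/mol reaction energy between the minima at the two ends of the path, in electronic energy at B3LYP-D3(BJ)/def2-SVP in the gas phase.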